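Start with the two molecules as drawn. The diene `C=C[CH:1]=C` carries its reacting hydrogen, H1, on C1, an inner carbon of the chain: C1 is double-bonded to a terminal methylene group on one side and holds a vinyl group on the other. The amide `C[C:8]([NH2:5])=O` has its carbonyl carbon, C8, flanked by a methyl group, the carbonyl oxygen and the amino nitrogen N5. With labels the whole change is `C=C[CH:1]=C.C[C:8](=O)[NH2:5]>>C=C[C:1](=C)[C:8](C)=O.[NH3:5]`.

What has to happen is an exchange of partners. C8-C1 forms and N5-H1 forms, while C1-H1 breaks and C8-N5 breaks. The acetyl group ends up on the inner carbon of the diene, giving the ketone `C=C[C:1](=C)[C:8](C)=O`, and the amino group leaves with H1 as ammonia, `[NH3:5]`. All of this is a single step in the calculation, and at the saddle point the four reacting atoms C1, H1, N5 and C8 make up a ring of four atoms. The saddle point and the minima on both sides were optimised at B3LYP-D3(BJ)/def2-SVP in the gas phase; the other levels are single points on those geometries.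

For somebody who wants to quote one number for this step, the open questions are plain. How high is the barrier? What does the choice of level do to it? What does the dispersion term contribute at the geometry's own level?

A word on bookkeeping comes before any energy: barriers are counted from the separated molecules; unless something else is named they are given in electronic energy, in the gas phase, at B3LYP-D3(BJ)/def2-SVP.

The dispersion term can be taken by itself, and the calculation finds that at B3LYP-D3(BJ)/def2-SVP, in electronic energy, the D3(BJ) dispersion term lowers the barrier, counted from the separated molecules, by 6.9 kcal/mol.

Next come the two levels with the triple-zeta basis set. For one of them, going from B3LYP-D3(BJ)/def2-SVP to M06-2X/def2-TZVP//B3LYP-D3(BJ)/def2-SVP, in electronic energy in the gas phase, raises the barrier, counted from the separated molecules, by 5.5 kcal/mol. For the other, going from B3LYP-D3(BJ)/def2-SVP to ωB97M-V/def2-TZVP//B3LYP-D3(BJ)/def2-SVP, in electronic energy in the gas phase, raises the barrier, counted from the separated molecules, by 5.5 kcal/mol.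

Now the barriers themselves. The geometry's own level has a 71.0 kcal/mol barrier in electronic energy above the separated molecules at B3LYP-D3(BJ)/def2-SVP in the gas phase. With the dispersion term left out, the step shows a 77.8 kcal/mol barrier in electronic energy above the separated molecules at B3LYP/def2-SVP//B3LYP-D3(BJ)/def2-SVP in the gas phase. The next single point yields a 76.5 kcal/mol barrier in electronic energy above the separated molecules at M06-2X/def2-TZVP//B3LYP-D3(BJ)/def2-SVP in the gas phase. The remaining level comes out with a 76.5 kcal/mol barrier in electronic energy above the separated molecules at ωB97M-V/def2-TZVP//B3LYP-D3(BJ)/def2-SVP in the gas phase.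

How do the ketone and ammonia stand in energy against the diene and the amide? The optimisation level returns a reaction energy in electronic energy between the separate, relaxed molecules of the two sides at B3LYP-D3(BJ)/def2-SVP in the gas phase that comes to 13.9 kcal/mol. Computed with the dispersion term switched off, the step has a reaction energy in electronic energy between the separate, relaxed molecules of the two sides at B3LYP/def2-SVP//B3LYP-D3(BJ)/def2-SVP in the gas phase that comes to 16.3 kcal/mol. The third level in the series leads to a reaction energy in electronic energy between the separate, relaxed molecules of the two sides at M06-2X/def2-TZVP//B3LYP-D3(BJ)/def2-SVP in the gas phase that comes to 12.3 kcal/mol. The fourth level closes the series with a reaction energy in electronic energy between the separate, relaxed molecules of the two sides at ωB97M-V/def2-TZVP//B3LYP-D3(BJ)/def2-SVP in the gas phase that comes to 11.8 kcal/mol.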